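A: Seeing `C(F)(F)(C(N(C)CC[C@@H]([CH:2]=[O:6])NC(=O)OC(C)(C)C)=O)F.C1CC[N:5](/[CH:10]=[CH:8]/C)[C@@H]1[C:9](=O)[OH:3]>>[OH:6][C@@H:2]([C@@H](NC(=O)OC(C)(C)C)CCN(C)C(=O)C(F)(F)F)[C@@H:8](C)/[CH:10]=[N+:5]1\[C@@H](CCC1)[C:9]([O-:3])=O`, the forecaster thought that C8 would attack C2 and that the acid would deliver H3 to O6.

B: The change drawn is an addition of a proline enamine to an aldehyde.

A: For the proton, the forecaster reasoned that charge growing on O6 would pull H3 across during formation of C2-C8.

B: Where did it place H3 at the saddle point?

A: It expected the proton to be shared between O3 and O6 in a short, strong contact. The forecaster judged the alkoxide a stronger base than the carboxylate, so it expected H3 to stand somewhat nearer O6 than O3.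

B: And what did it reason about the height of the barrier?

A: The forecaster thought the carbamate nitrogen on the alpha carbon would activate the aldehyde. The enamine should be a good donor, and that should help keep the barrier down. The forecaster also reasoned that poorly stabilised product-like charge would push the barrier up somewhat.

B: Now the calculation, please. What stands behind its numbers?

A: The energies and geometries were taken from a neural network potential named OrbMol v2. Counting starts at the partners' complex, in gas-phase free energy (298 K, 1 atm, low modes after Grimme), where nothing else is named.

B: Begin with the proton. What lies between H3 and O6?

A: The product shows an O6-H3 distance of 0.99 Å at the path's end, and the transition state shows O6-H3 of length 1.51 Å in the transition structure. The guess of 1.15 Å for O6-H3 is 0.36 Å shorter than the calculated value.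

B: And on the side of the acid?

A: The reactant has H3-O3 at 0.98 Å in the path's first minimum, and the transition state has an H3-O3 separation of 1.02 Å at the saddle. As for that second distance, the forecast of 1.28 Å for H3-O3 is 0.26 Å longer than the calculated value.

B: Set the two side by side for me.

A: H3-O3 in the transition structure, 1.02 Å, is shorter than O6-H3, 1.51 Å.

B: How close are the two carbons?

A: The saddle point holds a C2-C8 distance of 2.00 Å in the transition state, and the product holds a C2-C8 distance of 1.57 Å at the path's end.

B: What do the bonds themselves look like in that picture?

A: GFN2-xTB yielded the bond orders, of Wiberg's kind. The three bonds that form or break appear as C2-C8 with a bond order of 0.40 at the transition state, O6-H3 with a bond order of 0.13 and H3-O3 with a bond order of 0.70.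

B: And the bonds around them, in the enamine part?

A: That part shows C10-C8 with a bond order of 1.40 and N5-C10 with a bond order of 1.37.

B: What about the aldehyde and the acid group?

A: The aldehyde carbonyl has C2-O6 with a bond order of 1.47, and the acid group has O3-C9 with a bond order of 1.22.

B: Then the energies. What separates the two sides of the step?

A: This step carries a reaction energy of 1.2 kcal/mol, between the minima at either end.

B: How high is the saddle point?

A: The calculation arrives at a 15.8 kcal/mol barrier. The blind forecast of 13.0 kcal/mol for the barrier lies 2.8 kcal/mol under the calculated value. The path was followed from a single initial conformer. The potential imitates ωB97M-V in def2-TZVPD. To agree with DFT on like steps, the energy of the saddle point was lowered by three tenths of a kcal/mol.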